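Let us begin with the bonds in `C[C:10](C#N)=[CH2:1].O=[N+]([O-])c1ccc([C:9](=[O:2])[O:5][OH:3])cc1>>C[C@@:10]1(C#N)[CH2:1][O:3]1.O=[N+]([O-])c1ccc([C:9]([OH:2])=[O:5])cc1`: C1-O3, C10-O3 and H3-O2 have to form, and O3-H3 and O3-O5 have to break. The step drawn here, read from left to right, is an epoxidation of an alkene by a peracid (the Prilezhaev reaction). The drawing tells you more. In `[CH2:1]=[C:10](C)C#N`, C1 is the methylene end of the double bond, and C10 carries the methyl group and the cyano group. In `[O:2]=[C:9]([O:5][OH:3])c1ccc([N+](=O)[O-])cc1`, O3 is bonded to O5 and H3, and C9 carries O2 and O5. On the right you find `C[C@@:10]1(C#N)[CH2:1][O:3]1`, which has a three-membered ring, and `[O:5]=[C:9]([OH:2])c1ccc([N+](=O)[O-])cc1`. Compare the two sides and you see that C1-C10 drops to a single bond, O5-C9 rises to a double bond and C9-O2 drops to a single bond. So O3 has to move from O5 onto both alkene carbons, and H3 has to move from O3 to O2. Keep those two moves in mind as you follow the path from left to right.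

All of that comes from the drawing; the rest has to come from the calculation. Bond orders are Wiberg bond orders in the IAO basis. You have five bonds to track.

Where does the transition state lie? 37% of the stretch of the path in which the bonds change lies before the transition state. Now one convention: unless something else is named, an energy here is an electronic energy at B3LYP-D3(BJ)/def2-SVP in the gas phase and a barrier is counted from the complex of the two partners. There, watch O3, and watch H3 between O3 and O2. 37% of the way along the stretch of the path in which the bonds change, the electronic energy at B3LYP-D3(BJ)/def2-SVP in the gas phase lies 22.1 kcal/mol above the complex of the two partners; C1-O3 measures 1.90 Å (bond order 0.41), C10-O3 measures 2.25 Å (0.22), H3-O2 measures 1.61 Å (0.16), O3-H3 measures 1.01 Å (0.71), O3-O5 measures 1.82 Å (0.52). How high is the barrier? It comes out as a barrier of 22.1 kcal/mol above the complex of the two partners, in electronic energy at B3LYP-D3(BJ)/def2-SVP in the gas phase. Beside it stands a barrier of 32.2 kcal/mol above the complex of the two partners, in electronic energy at ωB97M-V/def2-TZVP//B3LYP-D3(BJ)/def2-SVP in the gas phase.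

How far on are the bonds at the transition state? At the transition state the several forming and breaking bonds stand, on average, at 28% of their change in bond order; under 40% counts as early and over 60% as late, so it is early; the per cent of the stretch measures something else, the place on the way. Which has come further there, C1-O3 or C10-O3? At the transition state, C1-O3 is further along than C10-O3. And O3-O5 or H3-O2? At the transition state, O3-O5 is further along than H3-O2. How does O3-H3 stand against C1-O3 at that point? At the transition state, O3-H3 is less advanced than C1-O3.

Now the whole path: do the bonds change together or one after the other? Along the path C10-O3 lags behind C1-O3, and along the path O3-O5 changes before O3-H3. For the hydrogen, along the path H3-O2 and O3-H3 change together. By what point has each new bond to O3 made half of its change? C1-O3 has made half of its change by 41% of the stretch of the path in which the bonds change, and C10-O3 has made half of its change by 71% of that stretch. And the two bonds to H3? H3-O2 has made half of its change by 81% of that stretch, and O3-H3 has made half of its change by 82% of that stretch. The path has a single stage.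

Now go back to O3 and H3 once more. 73% of the way along the stretch of the path in which the bonds change, the electronic energy at B3LYP-D3(BJ)/def2-SVP in the gas phase lies 7.3 kcal/mol above the complex of the two partners; C1-O3 measures 1.49 Å (bond order 0.86), C10-O3 measures 1.97 Å (0.46), H3-O2 measures 1.48 Å (0.27), O3-H3 measures 1.10 Å (0.58), O3-O5 measures 2.15 Å (0.14). The point at 73% of that stretch is not the path's end: its energy stands 59.6 kcal/mol above the minimum at the product end of the path. The calculation gives a reaction energy of -52.3 kcal/mol between the minima at the two ends of the path, in electronic energy at B3LYP-D3(BJ)/def2-SVP in the gas phase.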